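`COC[C:6](=[O:1])/[CH:7]=[CH:9]\[O:5][SiH:2](C)C`

Silicon here, Si2, carries one hydrogen and two methyl groups, and it is bonded to O5. O5 stands on C9, C9 is double-bonded to C7, and C7 is joined to the ketone carbon C6. C6 holds the ketone oxygen O1 and a methoxymethyl group. The step as drawn is `COC[C:6](=[O:1])/[CH:7]=[CH:9]\[O:5][SiH:2](C)C>>COC/[C:6]([O:1][SiH:2](C)C)=[CH:7]/[CH:9]=[O:5]`.

On the right side of the drawing, Si2 is bonded to O1, C6 is double-bonded to C7, and C9 has become an aldehyde carbon with O5 as its oxygen. Two bonds to silicon are at stake: O1-Si2 forms and O5-Si2 breaks. Along the chain, C6-C7 rises to a double bond and C7-C9 drops to a single bond. C9-O5 rises to a double bond and O1-C6 drops to a single bond.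

As drawn, from left to right, this step is a 1,5-shift of a silyl group between the two oxygens of a silyl enol ether of a 1,3-dicarbonyl compound.

The forecaster pictured silicon taking on a fifth neighbour, with both oxygens partly bound at once. From that picture one would expect the two bonds to silicon to change in concert, neither clearly ahead. The forecaster reasoned that the enol ether geometry should place O1 and O5 on the same side, and that this should keep the barrier moderate. The forecaster judged the two sides of the drawing to be close in energy, and that the transition state should therefore lie near the middle. The forecaster concluded that the path would have one transition state, no intermediate and one stage.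

Now to the calculation. Here the level is B3LYP-D3(BJ)/def2-SVP in the gas phase, energies are told in electronic energy and a barrier is measured from the minimum at the reactant end of the path, save where something else is named. Bond orders are Wiberg bond orders in the IAO basis.

On the way up, the two bonds to read are O1-Si2 and O5-Si2. The point at 26% of the stretch of the path in which the bonds change has an electronic energy at B3LYP-D3(BJ)/def2-SVP in the gas phase of 5.2 kcal/mol above the minimum at the reactant end of the path, with 2.19 Å for O1-Si2 (bond order 0.24), 1.79 Å for O5-Si2 (0.61).

Where does the transition state lie? The transition state comes at 50% of the stretch of the path in which the bonds change. The blind forecast that the transition state would be central holds: early or late is judged here by the bond orders: on average the two forming and breaking bonds have come 49% of their way at the transition state (early under 40%, late over 60%), which makes it central; the place on the way, in per cent of the stretch, is a second measure.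

How high is the pass? The climb comes out as a barrier of 8.2 kcal/mol in electronic energy above the minimum at the reactant end of the path at ωB97M-V/def2-TZVP//B3LYP-D3(BJ)/def2-SVP in the gas phase. Beside it stands a barrier of 8.2 kcal/mol in electronic energy above the minimum at the reactant end of the path at B3LYP-D3(BJ)/def2-SVP in the gas phase. The blind forecast of 21.0 kcal/mol for the barrier in electronic energy above the minimum at the reactant end of the path at B3LYP-D3(BJ)/def2-SVP in the gas phase turned out 12.8 kcal/mol too high.

Now the sequence. The blind forecast that the two bonds would change together along the path is left without a verdict here.

As for the shape of the path, the forecast that the path would run in one stage does not hold: the path runs in two stages through a single transition state, with no minimum between them.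

Past the pass, the atoms to read are again Si2, O1 and O5. The point at 98% of the stretch of the path in which the bonds change has an electronic energy at B3LYP-D3(BJ)/def2-SVP in the gas phase of 1.5 kcal/mol above the minimum at the reactant end of the path, with 1.74 Å for O1-Si2 (bond order 0.68), 2.56 Å for O5-Si2 (0.10). The step as a whole has a reaction energy that comes to 0.1 kcal/mol in electronic energy between the minima at the two ends of the path at B3LYP-D3(BJ)/def2-SVP in the gas phase.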